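Two bonds have to be made in `[F:9][C:3][F:5].CC(C)C(C)(C)[C:2]#[CH:7]>>CC(C)C(C)(C)[C:2]1=[CH:7][C@@:3]1([F:9])[F:5]`: C3-C7 and C3-C2. None is drawn as broken. C7-C2 is drawn as a triple bond on the left and as a double bond on the right. As drawn, from left to right, this step is an addition of a singlet carbene to an alkyne (a cyclopropene forms).

On the left, C3 carries F9 and F5 and holds two bonds in all. C7 carries the one hydrogen of the alkyne. C2 carries a quaternary carbon, which in turn bears two methyl groups and an isopropyl group. On the right, C3 holds four bonds, to F9, F5, C7 and C2. C3 is the common atom of both new bonds, so this one carbon bridges C7 and C2. The hydrogen on C7 and the side chain on C2 stay where they are drawn. The drawn product holds a three-membered ring with a double bond in it.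

The path from the left-hand structures to the right-hand one needs numbers now, and two conventions go with them. The level is B3LYP-D3(BJ)/def2-SVP in the gas phase and the energies are given in electronic energy, unless something else is named; a barrier is counted from the complex of the two partners. The charges are IAO charges and the bond orders are of Wiberg's kind, in the IAO basis. What are the distances from C3 to C7 and to C2 at a point near the start of the path? 3% into the stretch of the path in which the bonds change, the electronic energy at B3LYP-D3(BJ)/def2-SVP in the gas phase stands at 4.0 kcal/mol above the complex of the two partners; C3-C7 is 2.83 Å long (bond order 0.07), C3-C2 is 2.58 Å long (0.07).

Where on this path does the transition state lie? The transition state lies at 44% of the stretch of the path in which the bonds change.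

How high is the barrier to this transition state? The calculation gives a 9.9 kcal/mol barrier in electronic energy above the complex of the two partners at B3LYP-D3(BJ)/def2-SVP in the gas phase. Beside it stands a 15.0 kcal/mol barrier in electronic energy above the complex of the two partners at ωB97M-V/def2-TZVP//B3LYP-D3(BJ)/def2-SVP in the gas phase. The path has a single stage.

The two forming bonds, C3-C7 and C3-C2, are both bonds to C3. What share of their change in bond order have they made at the transition state? The two forming bonds have made 38% of their change in bond order at the transition state, on average: by that measure (under 40% early, over 60% late) it is early; where it lies on the way, in per cent of the stretch, is another measure.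

The same two bonds come up again near the close of the stretch. What are the lengths of C3-C7 and C3-C2 at a point close to the end of that stretch? 99% into the stretch of the path in which the bonds change, the electronic energy at B3LYP-D3(BJ)/def2-SVP in the gas phase stands at 25.1 kcal/mol below the complex of the two partners; C3-C7 is 1.70 Å long (bond order 0.88), C3-C2 is 1.42 Å long (1.04). At 99% of that stretch the path is not yet at its end: the energy there lies 27.4 kcal/mol above the minimum at the product end of the path. The full path has a -52.5 kcal/mol reaction energy in electronic energy between the minima at the two ends of the path at B3LYP-D3(BJ)/def2-SVP in the gas phase.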